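Look at the labels in `C[C:6](C)(CC#N)[c:5]1[n:1][o:9][c:4](=O)[o:3]1>>C[C:6](C)(CC#N)[N:1]=[C:5]=[O:3].O=[C:4]=[O:9]`: which bonds between them have to be made, and which have to be broken? As drawn, from left to right, this step is a loss of carbon dioxide from a dioxazolone to an isocyanate (the Lossen type). On the left stands one molecule, `C[C:6](C)(CC#N)[c:5]1[n:1][o:9][c:4](=O)[o:3]1`, whose five-membered ring holds two carbons, two oxygens and a nitrogen, with a carbonyl oxygen outside the ring. On the right stand two molecules: the isocyanate `C[C:6](C)(CC#N)[N:1]=[C:5]=[O:3]` and carbon dioxide, `O=[C:4]=[O:9]`. Which bond is new on the product side? One bond forms, C6-N1, and it puts the side chain's carbon directly on the nitrogen. Which bonds are gone? Three break. C6-C5 is the bond that ties the side chain to the ring on the left. N1-O9 is the ring's nitrogen-oxygen bond, and C4-O3 is a ring bond between carbon and oxygen. Losing those two ring bonds divides the ring into two parts: N1, C5 and O3 make up the isocyanate group, while C4 and O9 join the carbonyl oxygen in carbon dioxide. What do the drawings show for the oxygens? C5-O3 rises to a double bond, and O9-C4 rises to a double bond as well. And what sits at C6? It carries two methyl groups and a methylene that bears the cyano group, and it has no hydrogen. Geometries, harmonic frequencies and energies are all computed at B3LYP-D3(BJ)/def2-SVP in the gas phase; for both reaction energies the reactant side's energy is taken off the product side's: a difference between the separate, relaxed molecules of the two sides; the class is one in which one molecule becomes two. This step has an electronic reaction energy of -42.3 kcal/mol; with zero-point energy it stands at -45.0 kcal/mol: a correction of -2.7 kcal/mol. Zero-point energy is what vibrations hold even at absolute zero; one molecule ends as two, so some vibrations have turned into free motion, and the product side holds less zero-point energy. Leaving the class aside and counting all 8,144 computed steps in which one molecule becomes two, none larger than 24 non-hydrogen atoms, the correction has a median of -3.8 kcal/mol, and four in five lie between -5.0 kcal/mol and -2.4 kcal/mol; so a step of no known class is estimated by its electronic reaction energy less 3.8 kcal/mol, with 1.4 kcal/mol as the margin. In this class by itself 256 steps are counted: a median correction of -2.6 kcal/mol, with four in five from -2.8 kcal/mol to -2.5 kcal/mol; the step told here stands inside that range. The class's rule gives a further step's reaction energy with zero-point energy as its electronic reaction energy less 2.6 kcal/mol, give or take 0.2 kcal/mol (how far that range reaches from its median); what the margin covers is the correction's spread, not the error of a reaction energy. On this step, by the count of molecules alone, -42.3 kcal/mol less 3.8 kcal/mol gives -46.1 kcal/mol, 1.1 kcal/mol from the computed -45.0 kcal/mol: inside the count's margin of 1.4 kcal/mol. The class's rule on this step: -42.3 kcal/mol less 2.6 kcal/mol gives -44.9 kcal/mol, 0.1 kcal/mol from the computed -45.0 kcal/mol, inside the class's margin of 0.2 kcal/mol; here the class's rule comes nearer.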